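`CC[CH:7]=[N+:6]=[N-:5].C[CH:2]=[S:9]`

We start at the ring of five atoms in which the bonds change: C7, N6, N5, C2 and S9. Let us put the step on the board: `CC[CH:7]=[N+:6]=[N-:5].C[CH:2]=[S:9]>>CC[C@H:7]1[N:6]=[N:5][C@@H:2](C)[S:9]1`. As drawn, from left to right, this step is a 1,3-dipolar cycloaddition of a diazo compound to a thiocarbonyl group. Partner A is `CC[CH:7]=[N+:6]=[N-:5]`, which bears N5, N6 and C7, and partner B is `C[CH:2]=[S:9]`, which bears C2 and S9.

Reading the drawing, two bonds form, C7-S9 and N5-C2, and they close the ring. The C7-N6 double bond drops to a single bond, and S9-C2 drops to a single bond as well. An ethyl group and a hydrogen sit on C7; a methyl group and a hydrogen sit on C2. So each carbon of the new ring carries one alkyl group. What do we want to know? Do the two new bonds close in one motion, or does one wait for the other? Which partner gives electrons? How high is the climb, and what does it cost to bend each partner into shape?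

Let us go to the saddle point. The optimised structure has 2.51 Å for C7-S9 and 2.27 Å for N5-C2 at the transition state. Before we ask how far each bond has come, a convention: charges are IAO charges and bond orders are Wiberg bond orders in the IAO basis, at B3LYP-D3(BJ)/def2-SVP. We read a C7-S9 bond order of 0.30 at the transition state and an N5-C2 bond order of 0.30. Among the bonds already present in the partners, we have a C7-N6 bond order of 1.35, an S9-C2 bond order of 1.59 and an N6-N5 bond order of 2.27. The two forming bonds have made 27% of their change in bond order on average. Along the path C7-S9 and N5-C2 change together. The path has a single stage. And where on the path are we? The transition state is early.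

Now the flow of electrons. Partner A has given up 0.18 e of charge at the transition state, and partner B has taken up 0.18 e of charge at the transition state. On the orbital side, the gap from the HOMO of partner A to the LUMO of partner B at B3LYP-D3(BJ)/def2-SVP, 3.6 eV, is smaller than the gap from the HOMO of partner B to the LUMO of partner A at B3LYP-D3(BJ)/def2-SVP, 4.8 eV.

Now we need energies, and our convention is this: barriers are counted from the separated molecules; unless something else is named they are given in electronic energy, in the gas phase, at ωB97M-V/def2-TZVP//B3LYP-D3(BJ)/def2-SVP. The climb comes out as a barrier of 0.1 kcal/mol in electronic energy above the separated molecules at ωB97M-V/def2-TZVP//B3LYP-D3(BJ)/def2-SVP in the gas phase. For the complex, the calculation gives a barrier of 4.8 kcal/mol in electronic energy above the complex of the two partners at ωB97M-V/def2-TZVP//B3LYP-D3(BJ)/def2-SVP in the gas phase.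

What does the bending cost each partner? The electronic distortion energy of partner B at B3LYP-D3(BJ)/def2-SVP in the gas phase, 3.5 kcal/mol, is smaller than that of partner A, 11.4 kcal/mol. Once bent, the pair meets with an electronic interaction energy of -17.9 kcal/mol between the two distorted partners at the transition state at B3LYP-D3(BJ)/def2-SVP in the gas phase.

And where does the step end? On the product side of the board we write a reaction energy of -41.6 kcal/mol in electronic energy between the separate, relaxed molecules of the two sides at ωB97M-V/def2-TZVP//B3LYP-D3(BJ)/def2-SVP in the gas phase.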